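What could the forecaster see? The drawn structures, the bonds that change, and what was asked. It saw no number. I put myself in the same seat and read the structures.

The reactants are `O[CH:7]=[O:1]` and `C[C:9](C)=[CH:3]N`. The product is `C[C:9]1(C)[O:1][C@H:7](O)[C@@H:3]1N`. In the product C9, O1, C7 and C3 sit in one ring. C3-C7 forms. C9-O1 forms. C3 carries the amino group. C9 carries the two methyl groups. C7 carries the hydroxyl group and is double-bonded to O1 in the reactant. C9-C3 drops to a single bond. C7-O1 drops to a single bond. At the saddle point the reacting atoms form a ring of four atoms.

Now the forecast. The forecaster reasoned that the nucleophilic carbon of the amine partner should be C9, and that the required connectivity runs against this. It reasoned that the amino lone pair could therefore give no help to the developing charge. Positive charge was expected to gather on C9 with only the methyl groups as support, and negative charge was expected on O1. The forecaster judged C7 a poor electrophile, because the hydroxyl group should donate into it. From this mismatch it expected the barrier to be high for a closed-shell four-membered closure. The forecaster thought the product would give up stabilisation present in both reactants, and it reasoned that this should push the transition state toward the product side. It expected C3-C7 to be close to a finished bond at the saddle point. It expected C9-O1 to be much longer there, because it pictured an oxygen with alkoxide character collapsing onto a cation-like carbon. With one bond nearly made, the forecaster concluded that the transition state would be late.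

The saddle point and the energies are the RGD1 data set's: electronic energies at B3LYP-D3/TZVP in the gas phase, each side as the set optimised it, each molecule on its own. The set assigned the saddle point to this reaction with a trained classifier and reports no path followed from it at a DFT level. Bond orders (Wiberg, IAO basis) and IAO charges are ours, at B3LYP-D3(BJ)/def2-SVP on the set's geometries.

I take the geometry before anything else. The carbon-carbon contact comes up, and the optimised saddle point has C3-C7 measuring 1.74 Å at the transition state. On that distance, the forecast of 1.60 Å for C3-C7 came out 0.14 Å too short, which counts as a hit. Next the carbon-oxygen contact. The same structure shows C9-O1 measuring 2.21 Å. The forecast of 2.25 Å for C9-O1 came out 0.04 Å too long, which counts as a hit.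

How far has each bond come? I turn to the bond orders, where I find a C3-C7 bond order of 0.64 and a C9-O1 bond order of 0.26. As shares of the whole change: C3-C7 has made 69% of its change in bond order, and C9-O1 has made 29% of its change in bond order. The two old double bonds belong to the same picture, with a C9-C3 bond order of 1.14 and a C7-O1 bond order of 1.22. Averaged over the new bonds, the two forming bonds have made 49% of their change in bond order on average. As for where the saddle point stands between the two sides, the blind forecast that the transition state would be late does not hold: the transition state is central.

The energies remain. Between the two sides the calculation finds a 4.9 kcal/mol reaction energy. For the way back there is a reverse barrier of 43.0 kcal/mol above the product. The forward climb is a barrier above the separate reactants that comes to 48.0 kcal/mol. For this height, the blind forecast of 50.0 kcal/mol for the barrier came out 2.0 kcal/mol too high, which counts as a hit.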